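A forecaster looking at this step could see the drawn structures, the bonds that change, the level and the medium, and it could see no number from the calculation. The reaction as drawn is `C[C:3]1=[C:7](C2OCCO2)[O:8][C:5](=[O:6])[C:2]1=O>>C[C:3]([C:7](C1OCCO1)=[O:8])=[C:2]=O.[C-:5]#[O+:6]`. The step drawn here, read from left to right, is a loss of carbon monoxide from a furan-2,3-dione to an alpha-oxoketene.

The reactant is a five-membered ring made of O8, C5, C2, C3 and C7. C5 carries O6 as a carbonyl oxygen and is bonded to O8 and to C2. C2 carries a ketone oxygen of its own. C3 bears a methyl group. C7 bears a second five-membered ring with two oxygen atoms, attached through the carbon between those oxygens. C3 and C7 are joined by the double bond of the first ring, and O8 links C7 to C5. Two bonds break: O8-C5 and C5-C2. C5 leaves with O6 as carbon monoxide, and C5-O6 rises to a triple bond. In the open chain that remains, O8-C7 rises to a double bond, C2-C3 rises to a double bond, and C3-C7 drops to a single bond. C2 is the central carbon of the ketene in the product.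

The forecaster reasoned that O8-C5 was an ester-type carbon-oxygen bond. It thought that lone-pair donation from O8 into the C5 carbonyl shortened and strengthened that bond. The forecaster judged C5-C2 to be inherently weak because both carbonyl carbons were electron poor. At the transition state the carbon-carbon bond should be largely broken, and the carbon-oxygen bond should be stretched only modestly. The forecaster argued that bond breaking would dominate before the new carbonyl and ketene pi bonds had formed. The forecaster concluded that the transition state would stand in the middle of the path. The methyl on C3 and the acetal on C7 were expected to act as mild donors, probably a mistake for the acetal, whose two oxygens make it a mild inductive acceptor. On the forecaster's premise the two groups should lower the barrier a little, and the forecaster guessed a figure for it from the structures alone.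

The calculation starts from a ring with O8-C5 measuring 1.39 Å at the reactant end of the path and C5-C2 measuring 1.56 Å. Its saddle point has a single imaginary frequency of 233i cm-1, and the optimised structure there has O8-C5 measuring 2.10 Å at the transition state. The forecast of 1.60 Å for O8-C5 was 0.50 Å too short. On the carbon-carbon side, the same structure has C5-C2 measuring 2.09 Å. The forecast of 2.10 Å for C5-C2 was 0.01 Å too long, which counts as a hit.

Charges are IAO charges and bond orders are Wiberg bond orders in the IAO basis, at B3LYP-D3(BJ)/def2-SVP. The saddle point shows an O8-C5 bond order of 0.23 at the transition state and a C5-C2 bond order of 0.35. O8-C5 stands at 78% of its change in bond order, and C5-C2 stands at 60% of its change in bond order. The two breaking bonds have made 69% of their change in bond order on average. The blind forecast that the transition state would be central does not hold: this is a late transition state. Between the two breaking bonds, O8-C5 is further along than C5-C2 at the transition state. The path has a single stage. The imaginary mode gives a second view of the same two bonds. Of the stretching of the two breaking bonds in the imaginary mode, C5-C2 makes up 65%.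

The open chain at the saddle point has an O8-C7 bond order of 1.60 at the transition state, a C2-C3 bond order of 1.42 and a C3-C7 bond order of 1.20. The departing fragment has a C5-O6 bond order of 2.40.

What of the charges on the three atoms around the breaking bonds? The departing carbon appears as C5 with a charge of 0.47 e at the reactant end of the path, and then as C5 with a charge of 0.27 e at the transition state. The ring oxygen appears as O8 with a charge of -0.32 e at the reactant end of the path, and then as O8 with a charge of -0.41 e at the transition state. The ketone carbon appears as C2 with a charge of 0.30 e at the reactant end of the path, and then as C2 with a charge of 0.42 e at the transition state.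

The energies remain. Energies are given in electronic energy at ωB97M-V/def2-TZVP//B3LYP-D3(BJ)/def2-SVP in the gas phase, unless something else is named, and a barrier is counted from the minimum at the reactant end of the path. The overall step comes with a reaction energy of 14.5 kcal/mol in electronic energy between the minima at the two ends of the path at ωB97M-V/def2-TZVP//B3LYP-D3(BJ)/def2-SVP in the gas phase. Next is the effect of a surrounding medium on the barrier. Going from the gas phase to the SMD (solvation model based on density) continuum model of acetonitrile at B3LYP-D3(BJ)/def2-SVP, in electronic energy, raises the barrier, counted from the reactant at its lowest located minimum, by 4.2 kcal/mol. Going from the gas phase to the SMD (solvation model based on density) continuum model of toluene at B3LYP-D3(BJ)/def2-SVP, in electronic energy, raises the barrier, counted from the reactant at its lowest located minimum, by 2.7 kcal/mol. The height of the barrier itself is the remaining question. Keeping the structures of the saddle point and of the minima on both sides as B3LYP-D3(BJ)/def2-SVP gave them, the barrier in electronic energy above the minimum at the reactant end of the path in the gas phase is 30.7 kcal/mol at B3LYP-D3(BJ)/def2-SVP, 30.2 kcal/mol at M06-2X/6-311+G(d,p), 32.1 kcal/mol at ωB97X-D/6-311+G(d,p), 32.8 kcal/mol at ωB97X-D/def2-TZVP and 30.7 kcal/mol at ωB97M-V/def2-TZVP. The blind forecast of 33.0 kcal/mol for the barrier in electronic energy above the minimum at the reactant end of the path at ωB97M-V/def2-TZVP//B3LYP-D3(BJ)/def2-SVP in the gas phase was 2.3 kcal/mol too high.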